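How far is the barrier of a step like this one corrected, and what margin do I keep on a further step of its kind?

Begin with the ring of four reacting atoms at the saddle point, and with the reaction it belongs to: `CC(N[CH:7](C)O)[CH:8]=[O:1]>>CC1N[C:7](C)(O)[CH:8]1[OH:1]`. This step is classed by the bonds that change in it: a carbon-carbon bond forms, a hydrogen-oxygen bond forms, a carbon-hydrogen bond breaks and a carbon-oxygen double bond becomes a single bond; the other members are steps that start from one molecule, taken from two public data sets and computed anew, that share this pattern. The class takes in which changing bonds share an atom and leaves out all else in a structure; in size the members go up to 10 non-hydrogen atoms.

C7, C8, O1 and H7 make up the ring of reacting atoms at the saddle point. The reactant is an open chain with a secondary amine nitrogen at its centre. On one side of the nitrogen stands C7, which carries a methyl group, a hydroxyl group and the hydrogen H7. On the other side stands a carbon that carries a methyl group and the aldehyde group, whose carbon is C8 and whose oxygen is O1. The C7-H7 bond breaks and the O1-H7 bond forms, in the same step in which the C7-C8 bond forms and C8-O1 drops to a single bond. The new C7-C8 bond closes a saturated four-membered ring, an azetidine, of the nitrogen, C7, C8 and the carbon with the methyl group. C7 now bears C8 in place of H7, and C8 bears a hydroxyl group made of O1 and the former H7.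

Measured from the minimum at the reactant end of the path, the two barriers share one level, B3LYP-D3(BJ)/def2-SVP in the gas phase, which also gave geometries and harmonic frequencies; in this class one molecule passes through the saddle point. No vibration is ever at rest; what all of them keep at absolute zero is the zero-point energy, and its change enters the barrier. A correction of -3.5 kcal/mol leads from this step's barrier of 84.4 kcal/mol in electronic energy to 80.9 kcal/mol with zero-point energy. 96 steps counted for the class: a median correction of -3.5 kcal/mol, four in five between -4.5 kcal/mol and -2.6 kcal/mol; this step's correction lies inside that range. Taking 3.5 kcal/mol off the electronic barrier of each of these steps gave the one with zero-point energy to within 1.0 kcal/mol in at least four cases in five: the margin to keep. Applied here the rule yields 80.9 kcal/mol, the calculation 80.9 kcal/mol; that leaves 0.0 kcal/mol, which is inside the margin.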